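How high is the climb for `C[CH:4]=[CH2:3].C=[N:8][N:2](C)C>>C=[N:8][CH2:3][CH:4](C)[N:2](C)C`, and what does its transition state look like?

On seeing these structures the forecaster thought that the carbon-carbon double bond would push straight into the nitrogen-nitrogen single bond in one four-center move. To keep the names straight, partner A is `[CH2:3]=[CH:4]C`, which bears C3 and C4, and partner B is `C=[N:8][N:2](C)C`, which bears N2 and N8. You can read the rest off the drawing. C3 is the unsubstituted end of the double bond, and C4 carries the methyl group. N2 carries two methyl groups, and N8 is double-bonded to a methylene carbon. Two bonds form, N2-C4 and N8-C3. N2-N8 breaks, and C4-C3 drops to a single bond.

Now follow the reasoning slowly. The forecaster pictured the reacting atoms as a ring of four, two carbons and two nitrogens. The forecaster reasoned that such a ring would overlap poorly and that both partners would need to distort heavily. It expected a demanding barrier on those grounds. The forecaster reasoned that the methyl group should help C4 carry positive charge. It reasoned that the pi electrons would then be polarized toward C3. It expected N8-C3 to be the shorter and more developed contact at the saddle, and it expected N2-C4 to lag and stay long. The forecaster argued that two strong carbon-nitrogen bonds replacing a weak nitrogen-nitrogen bond and a pi bond should make the net change release energy. It concluded that the saddle should sit roughly midway along the path because that release would be set against a poorly overlapped crossing.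

Now to the calculation, taking the energy first. For all that comes, energies are given in electronic energy at ωB97M-V/def2-TZVP//B3LYP-D3(BJ)/def2-SVP in the gas phase, unless something else is named, and a barrier is counted from the separated molecules. The climb splits into the price of each partner's distortion and the interaction between them. Here the 37.6 kcal/mol of electronic energy to distort partner A, the 36.5 kcal/mol of electronic energy to distort partner B and the electronic interaction energy of -5.9 kcal/mol between them add up to the barrier of 68.2 kcal/mol in electronic energy above the separated molecules at B3LYP-D3(BJ)/def2-SVP in the gas phase. Now for the height itself: the barrier in electronic energy above the separated molecules in the gas phase, always with the saddle point and the minima on both sides as optimised at B3LYP-D3(BJ)/def2-SVP, comes to 68.2 kcal/mol at B3LYP-D3(BJ)/def2-SVP, 69.7 kcal/mol at M06-2X/def2-TZVP and 70.5 kcal/mol at ωB97M-V/def2-TZVP. The blind forecast of 47.0 kcal/mol for the barrier in electronic energy above the separated molecules at ωB97M-V/def2-TZVP//B3LYP-D3(BJ)/def2-SVP in the gas phase lies 23.5 kcal/mol under the calculated value.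

Turn next to the geometry, one bond at a time. The optimised structure has an N2-C4 distance of 1.56 Å at the transition state. The forecast of 2.15 Å for N2-C4 is 0.59 Å longer than the calculated value. The other new carbon-nitrogen contact shows an N8-C3 distance of 2.03 Å. The forecast of 1.95 Å for N8-C3 is 0.08 Å shorter than the calculated value and counts as a hit. For scale, the path closes with an N2-C4 distance of 1.46 Å at the product end of the path and an N8-C3 distance of 1.45 Å. The breaking bond goes from an N2-N8 distance of 1.34 Å at the reactant end of the path to an N2-N8 distance of 1.55 Å at the transition state.

Lengths are one measure, and electrons give another, so let us define terms: by bond order is meant the Wiberg bond order in the IAO basis, by charge the IAO charge, at B3LYP-D3(BJ)/def2-SVP. Charge passes between the two molecules, since partner B has given up 0.04 e of charge at the transition state and partner A has taken up 0.04 e of charge at the transition state. On the orbital side, the gap from the HOMO of partner B to the LUMO of partner A at B3LYP-D3(BJ)/def2-SVP, 6.1 eV, is smaller than the gap from the HOMO of partner A to the LUMO of partner B at B3LYP-D3(BJ)/def2-SVP, 7.4 eV. Now look at the bonds themselves. The calculation finds N2-C4 with a bond order of 0.84 at the transition state, N8-C3 with a bond order of 0.50 and N2-N8 with a bond order of 0.83. Alongside them stands C4-C3 with a bond order of 1.06. Counted as progress, N2-C4 has made 84% of its change in bond order, N8-C3 has made 49% of its change in bond order and N2-N8 has made 29% of its change in bond order. The blind forecast that N8-C3 would be the shorter and more developed contact does not hold: N2-C4 leads on both counts. The path has a single stage. The three forming and breaking bonds have made 54% of their change in bond order on average at the transition state. The blind forecast that the transition state would be central holds: this is a central transition state.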